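`C[C:3]1(C)[CH:8]=[CH:6][CH:2]=[C:4](C2CCC2)[S:1]1`

A: Start at the sulfur, S1. It has two neighbours in its ring. C3 carries two methyl groups and no hydrogen, and C4 carries a cyclobutyl group. Between those two carbons runs the chain C8, C6, C2, with one hydrogen on each atom.

B: Show me the whole step.

A: Here it is: `C[C:3]1(C)[CH:8]=[CH:6][CH:2]=[C:4](C2CCC2)[S:1]1>>C[C:3](C)=[CH:8]/[CH:6]=[CH:2]\[C:4](C1CCC1)=[S:1]`

B: On the left stands a six-membered ring of one sulfur and five carbons. On the right, that ring is open, and the cyclobutyl group stays as drawn.

A: The step drawn here, read from left to right, is a six-electron ring opening of a 2H-thiopyran, in which the bond from sulfur to the saturated ring carbon breaks, to an open-chain thiocarbonyl compound with a cis middle double bond.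

B: Let me read the bonds off the drawing. One bond breaks: S1-C3. S1-C4 rises to a double bond, and C3-C8 and C6-C2 each rise to a double bond. C8-C6 and C2-C4 each drop to a single bond.

A: That leaves three questions. How high is the saddle point of this step? What happens to that number as we move from one kind of energy to the next? And where does the step end, measured from its start?

B: Settle the convention for the numbers.

A: Barriers are counted from the reactant at its lowest located minimum; unless something else is named they are given in electronic energy, in the gas phase, at ωB97M-V/def2-TZVP//B3LYP-D3(BJ)/def2-SVP.

B: Then begin with the bare quantity.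

A: The step faces a 31.7 kcal/mol barrier in electronic energy above the reactant at its lowest located minimum at ωB97M-V/def2-TZVP//B3LYP-D3(BJ)/def2-SVP in the gas phase.

B: Now bring in the vibrations, starting with the zero-point term.

A: The same saddle point carries a 30.3 kcal/mol barrier in electronic energy with zero-point energy above the reactant at its lowest located minimum at ωB97M-V/def2-TZVP//B3LYP-D3(BJ)/def2-SVP in the gas phase.

B: What about the geometry's own functional and basis set?

A: At B3LYP-D3(BJ)/def2-SVP in the gas phase, electronic energy with zero-point energy in place of electronic energy lowers the barrier, counted from the reactant at its lowest located minimum, by 1.4 kcal/mol.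

B: Next comes enthalpy.

A: Here the step shows a 30.4 kcal/mol barrier in enthalpy above the reactant at its lowest located minimum at ωB97M-V/def2-TZVP//B3LYP-D3(BJ)/def2-SVP in the gas phase.

B: And free energy?

A: The saddle point stands at a 29.9 kcal/mol barrier in free energy (harmonic, 1 atm) above the reactant at its lowest located minimum at ωB97M-V/def2-TZVP//B3LYP-D3(BJ)/def2-SVP in the gas phase.

B: How does the treatment of the low modes enter?

A: With that treatment, the step has a 30.0 kcal/mol barrier in free energy (low modes after Grimme, 1 atm) above the reactant at its lowest located minimum at ωB97M-V/def2-TZVP//B3LYP-D3(BJ)/def2-SVP in the gas phase.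

B: Can you give the matching shift on the geometry's functional and basis set?

A: At B3LYP-D3(BJ)/def2-SVP in the gas phase, free energy (low modes after Grimme, 1 atm) in place of electronic energy lowers the barrier, counted from the reactant at its lowest located minimum, by 1.7 kcal/mol.

B: One choice remains, the standard state. What does it mean?

A: For a dissolved species, the standard state is the fixed reference concentration at which its free energy is quoted.

B: Put both free energies on that footing.

A: The saddle point then carries a 29.9 kcal/mol barrier in free energy (harmonic, 1 M) above the reactant at its lowest located minimum at ωB97M-V/def2-TZVP//B3LYP-D3(BJ)/def2-SVP in the gas phase. Its counterpart is a 30.0 kcal/mol barrier in free energy (low modes after Grimme, 1 M) above the reactant at its lowest located minimum at ωB97M-V/def2-TZVP//B3LYP-D3(BJ)/def2-SVP in the gas phase.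

B: And where does the step lead?

A: The geometry's functional gives a reaction energy of 17.5 kcal/mol in electronic energy between the minima at the two ends of the path at B3LYP-D3(BJ)/def2-SVP in the gas phase. The step has a reaction energy of 23.1 kcal/mol in electronic energy between the minima at the two ends of the path at ωB97M-V/def2-TZVP//B3LYP-D3(BJ)/def2-SVP in the gas phase.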